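Two carbon-carbon bonds have to be made between the diene `FC(F)(F)[C:9]([CH:7]=[CH2:1])=[CH2:5]` and the dienophile `O=C1OCC[C:4]1=[CH2:8]`: C1 and C5, the two ends of the diene, each bond to one of the dienophile's alkene carbons, C4 and C8. No bond is drawn as breaking outright. C1-C7, C9-C5 and C4-C8 each drop to a single bond, and C7-C9 rises to a double bond. The trifluoromethyl group stands on C9, C7 bears one hydrogen, C4 lies in the ring next to the carbonyl group, and C8 is a methylene end.

Which end of the diene meets which end of the dienophile? The para pairing is drawn in `FC(F)(F)[C:9]([CH:7]=[CH2:1])=[CH2:5].O=C1OCC[C:4]1=[CH2:8]>>O=C1OCC[C@@:4]12[CH2:1][CH:7]=[C:9](C(F)(F)F)[CH2:5][CH2:8]2`: C1-C4 forms, C5-C8 forms, and `O=C1OCC[C@@:4]12[CH2:1][CH:7]=[C:9](C(F)(F)F)[CH2:5][CH2:8]2` results, with C9 across the new ring from C4. The meta pairing makes C1-C8 and C5-C4 and leads to `O=C1OCC[C@@:4]12[CH2:8][CH2:1][CH:7]=[C:9](C(F)(F)F)[CH2:5]2`, where one atom, C5, lies between C9 and C4. In both products C4 is bonded to four carbons.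

Each pairing comes in two shapes of transition state, and the four paths go by the names endo para, exo meta, exo para and endo meta. In the endo shape the carbonyl group next to C4 points towards C7 and C9, the diene's two inner carbons; in the exo shape it points away from them. On all four paths the reacting atoms form a ring of six atoms. What stays open is how far the new bonds have come on each path, what barrier each path has, and what separates the four.

How far has each new bond come at its transition state? By bond order is meant the Wiberg bond order in the IAO basis, at B3LYP-D3(BJ)/def2-SVP. The endo para path makes C1-C4 and C5-C8. C1-C4 has covered 24% of the way to its product bond order at the transition state of the endo para path, and C5-C8 has covered 43% of the way to its product bond order. On average the two forming bonds stand at 33% of their change in bond order, with a synchronicity of 0.71 at the transition state of the endo para path.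

The exo meta path makes the other two bonds, C1-C8 and C5-C4. C1-C8 has covered 43% of the way to its product bond order at the transition state of the exo meta path, and C5-C4 has covered 28% of the way to its product bond order. On average the two forming bonds stand at 35% of their change in bond order, with a synchronicity of 0.79 at the transition state of the exo meta path.

The exo para path returns to C1-C4 and C5-C8, now in the exo shape. C1-C4 has covered 25% of the way to its product bond order at the transition state of the exo para path, and C5-C8 has covered 45% of the way to its product bond order. On average the two forming bonds stand at 35% of their change in bond order, with a synchronicity of 0.72 at the transition state of the exo para path.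

The endo meta path brings the meta pairing into the endo shape. C1-C8 has covered 41% of the way to its product bond order at the transition state of the endo meta path, and C5-C4 has covered 26% of the way to its product bond order. On average the two forming bonds stand at 33% of their change in bond order, with a synchronicity of 0.77 at the transition state of the endo meta path.

How high does each transition state stand? Barriers are counted from the separated molecules; unless something else is named they are given in electronic energy, in the gas phase, at ωB97M-V/def2-TZVP//B3LYP-D3(BJ)/def2-SVP. In rising order of the barrier in electronic energy above the separated molecules at ωB97M-V/def2-TZVP//B3LYP-D3(BJ)/def2-SVP in the gas phase: the exo meta path, 14.8 kcal/mol, and the exo para path, 15.1 kcal/mol, about the same; the endo para path, 17.0 kcal/mol, and the endo meta path, 17.3 kcal/mol, about the same.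

How do the exo meta and exo para paths stand to each other? The barrier in electronic energy above the separated molecules at ωB97M-V/def2-TZVP//B3LYP-D3(BJ)/def2-SVP in the gas phase of the exo para path and that of the exo meta path lie 0.3 kcal/mol apart, which counts as about the same. The exo meta path and the exo para path lie too close to name a winner.

And the two endo paths, set against the exo meta path? The barrier in electronic energy above the separated molecules at ωB97M-V/def2-TZVP//B3LYP-D3(BJ)/def2-SVP in the gas phase of the endo para path lies 2.2 kcal/mol above that of the exo meta path. The barrier in electronic energy above the separated molecules at ωB97M-V/def2-TZVP//B3LYP-D3(BJ)/def2-SVP in the gas phase of the endo meta path lies 2.5 kcal/mol above that of the exo meta path. The four transition states span a range of 2.5 kcal/mol between the lowest and the highest value of the barrier in electronic energy above the separated molecules at ωB97M-V/def2-TZVP//B3LYP-D3(BJ)/def2-SVP in the gas phase in the series.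

Where do the transition states stand between the starting molecules and the products? The transition state is early in all four paths.

Which new bond has come further on the para paths? C5-C8 is further along than C1-C4 at the transition state of the endo para path, and C5-C8 is further along than C1-C4 at the transition state of the exo para path.

Now the reaction energies. In rising order of the reaction energy in electronic energy between the separate, relaxed molecules of the two sides at ωB97M-V/def2-TZVP//B3LYP-D3(BJ)/def2-SVP in the gas phase: the endo meta path, -51.5 kcal/mol, and the exo meta path, -51.5 kcal/mol, and the exo para path, -51.4 kcal/mol, and the endo para path, -51.3 kcal/mol, about the same.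

One further set of barriers remains. Here the calculation has a 9.5 kcal/mol barrier in electronic energy above the separated molecules at B3LYP-D3(BJ)/def2-SVP in the gas phase on the endo para path, and beside it a 7.5 kcal/mol barrier in electronic energy above the separated molecules at B3LYP-D3(BJ)/def2-SVP in the gas phase on the exo meta path. The remaining two are a 7.6 kcal/mol barrier in electronic energy above the separated molecules at B3LYP-D3(BJ)/def2-SVP in the gas phase on the exo para path and a 10.2 kcal/mol barrier in electronic energy above the separated molecules at B3LYP-D3(BJ)/def2-SVP in the gas phase on the endo meta path.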